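On seeing the structures, the forecaster thought of a methyl group handed from oxygen to nitrogen inside a small ring. Let me put the structures in front of you so that you can judge that thought for yourself. The reactant is `C=[C:1]([O:7][CH3:3])[N:4](N)N`, and the products are `N[N:4](N)[CH3:3]` and `C=[C:1]=[O:7]`. In the reactant, C1 holds both the methoxy oxygen O7 and the nitrogen N4, and the methyl carbon C3 hangs on O7. In the products the methyl carbon sits on N4, and C1 and O7 belong to a separate molecule. Which bonds must change, then? C3-N4 forms, C3-O7 breaks and N4-C1 breaks. The reacting atoms C1, O7, C3 and N4 make a ring of four atoms at the transition state.

How did the reasoning go on? The forecaster reasoned that a ring this small would keep oxygen, carbon and nitrogen from lining up as a backside displacement wants. It expected this poor alignment to push the barrier into a high range. The forecaster argued that the two amino groups on N4 should help the nitrogen take up the methyl group, and that the collapse of the remaining fragment to its cumulated double bonds should repay the loss of the bond to nitrogen. For the geometry, the forecaster pictured the methyl carbon held between its two partners by two long partial bonds, with the breaking bond expected to be the shorter of the pair. It concluded that the transition state would be central in character.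

Now to the calculation, geometry before energy. What do the three distances look like? The saddle point shows C3-N4 at 2.16 Å and C3-O7 at 2.11 Å and N4-C1 at 1.48 Å at the transition state. To ask how much bonding sits behind those distances you need a definition: by bond order is meant the Wiberg bond order in the IAO basis, by charge the IAO charge, at B3LYP-D3(BJ)/def2-SVP on the data set's geometries. The methyl carbon is held on its two sides by a C3-N4 bond order of 0.39 at the transition state and a C3-O7 bond order of 0.39. The third bond of the ring has an N4-C1 bond order of 0.89, and beside it the calculation gives a C1-O7 bond order of 1.30. How far has each bond come? On the two bonds at the methyl carbon: C3-N4 stands at 39% of its change in bond order, and C3-O7 stands at 59% of its change in bond order. On the bond from nitrogen to C1: N4-C1 stands at 19% of its change in bond order. Over the whole set, the three forming and breaking bonds have made 39% of their change in bond order on average.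

The next question is how high the saddle point stands, and for that you need a convention: what follows is electronic energy at B3LYP-D3/TZVP in the gas phase wherever nothing else is named, with each barrier counted from the reactant as the data set optimised it on its own. The energies are the RGD1 data set's own, at B3LYP-D3/TZVP; the set assigned the saddle point to this reaction with a trained classifier and reports no path followed from it at a DFT level; bond orders and charges are ours, at B3LYP-D3(BJ)/def2-SVP on the data set's geometries. For the forward step the calculation gives a 52.9 kcal/mol barrier in electronic energy at B3LYP-D3/TZVP in the gas phase (above the reactant as the data set optimised it on its own). Between the two sides it gives a reaction energy of 1.9 kcal/mol in electronic energy at B3LYP-D3/TZVP in the gas phase (between the molecules of the two sides, each as the data set optimised it on its own). For the way back it gives a 51.0 kcal/mol reverse barrier in electronic energy at B3LYP-D3/TZVP in the gas phase (above the separate products, each as the data set optimised it on its own).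

That leaves the verdicts, one guess at a time. On the height: the blind forecast of 48.0 kcal/mol for the barrier in electronic energy at B3LYP-D3/TZVP in the gas phase (above the reactant as the data set optimised it on its own) came out 4.9 kcal/mol too low. On the new bond to nitrogen: the blind forecast of 2.10 Å for C3-N4 at the transition state came out 0.06 Å too short, which counts as a hit. On the bond to oxygen: the forecast of 1.95 Å for C3-O7 came out 0.16 Å too short. On the character of the saddle point: the blind forecast that the transition state would be central does not hold: the saddle point is early.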